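Groups first, as drawn in `CC(=O)[N-:2]/[N+:1](C)=[N:7]/C.CC(=O)O[CH:4]=[CH2:5]>>CC(=O)O[C@H:4]1[N:7](C)[N:1](C)[N:2](C(C)=O)[CH2:5]1`. N2 carries the acetyl group and the formal negative charge. N1, the middle nitrogen, carries a methyl group and the formal positive charge. N7, at the other end of the nitrogen chain, also carries a methyl group and is double-bonded to N1. On the alkene, C4 carries the acetoxy group through its oxygen, and C5 is a methylene end with no substituent.

Reading across the arrow, N7 ends up on the acetoxy carbon and N2 on the methylene end. Two bonds form, N7-C4 and N2-C5. N7-N1 drops to a single bond, and C4-C5 drops to a single bond. The three nitrogens and the two carbons close into a five-membered ring, with the acetyl group still on N2, the acetoxy group still on C4 and a methyl group on each of N1 and N7. Every atom on the left is still there on the right.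

As drawn, from left to right, this step is a 1,3-dipolar cycloaddition of an azimine to an alkene.

The saddle point of this step has the endo shape. It and the minima on both sides were optimised at B3LYP-D3(BJ)/def2-SVP in the gas phase, and every other level below is a single point on those structures. Three things are open for me here. What does each change of level do to the barrier? What number does the barrier come to at each level? And what is the reaction energy at each?

Convention for these notes: unless something else is named, an energy here is an electronic energy at B3LYP-D3(BJ)/def2-SVP in the gas phase, and a barrier is counted from the separated molecules.

Shifts first, values of the barrier afterwards. The opening case swaps the basis set and keeps the rest: in electronic energy in the gas phase, the change from B3LYP-D3(BJ)/def2-SVP to B3LYP-D3(BJ)/6-31G(d)//B3LYP-D3(BJ)/def2-SVP moves the barrier, counted from the separated molecules, by 0.8 kcal/mol, which counts as about the same. Keeping that basis set and taking a different functional: in electronic energy in the gas phase, the change from B3LYP-D3(BJ)/def2-SVP to M06-2X/6-31G(d)//B3LYP-D3(BJ)/def2-SVP raises the barrier, counted from the separated molecules, by 3.7 kcal/mol. Back on the basis set of the optimisation, there are two further functionals to go through. With the first of them, in electronic energy in the gas phase, the change from B3LYP-D3(BJ)/def2-SVP to PBE0-D3(BJ)/def2-SVP//B3LYP-D3(BJ)/def2-SVP moves the barrier, counted from the separated molecules, by 0.8 kcal/mol, which counts as about the same. With the second, in electronic energy in the gas phase, the change from B3LYP-D3(BJ)/def2-SVP to ωB97X-D/def2-SVP//B3LYP-D3(BJ)/def2-SVP raises the barrier, counted from the separated molecules, by 3.2 kcal/mol.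

Now the barriers themselves, in the same sequence, with the level of the optimisation at the head: the barrier in electronic energy above the separated molecules in the gas phase, always with the saddle point and the minima on both sides as optimised at B3LYP-D3(BJ)/def2-SVP, comes to 7.0 kcal/mol at B3LYP-D3(BJ)/def2-SVP, 7.8 kcal/mol at B3LYP-D3(BJ)/6-31G(d), 10.8 kcal/mol at M06-2X/6-31G(d), 6.2 kcal/mol at PBE0-D3(BJ)/def2-SVP and 10.2 kcal/mol at ωB97X-D/def2-SVP.

Next comes the other end of the step, the product against the separated reactants, again in the same sequence. The level of the optimisation has a reaction energy in electronic energy between the separate, relaxed molecules of the two sides at B3LYP-D3(BJ)/def2-SVP in the gas phase that comes to -53.5 kcal/mol. The basis-set swap gives a reaction energy in electronic energy between the separate, relaxed molecules of the two sides at B3LYP-D3(BJ)/6-31G(d)//B3LYP-D3(BJ)/def2-SVP in the gas phase that comes to -52.1 kcal/mol. The different functional on that basis set gives a reaction energy in electronic energy between the separate, relaxed molecules of the two sides at M06-2X/6-31G(d)//B3LYP-D3(BJ)/def2-SVP in the gas phase that comes to -60.9 kcal/mol. Of the two further functionals, the first comes with a reaction energy in electronic energy between the separate, relaxed molecules of the two sides at PBE0-D3(BJ)/def2-SVP//B3LYP-D3(BJ)/def2-SVP in the gas phase that comes to -61.8 kcal/mol. The second comes with a reaction energy in electronic energy between the separate, relaxed molecules of the two sides at ωB97X-D/def2-SVP//B3LYP-D3(BJ)/def2-SVP in the gas phase that comes to -62.6 kcal/mol. Outside that comparison, ωB97M-V/def2-TZVP, which benchmarks usually find more accurate, gives this step a barrier of 16.7 kcal/mol and a reaction energy of -55.5 kcal/mol on the same geometries.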